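Start with what the drawing settles. The reaction is `C1CC1[N+:8](=[CH2:5])[O-:6].C[C:9](C)=[CH:3]C(=O)C(F)(F)F>>C[C:9]1(C)[O:6][N:8](C2CC2)[CH2:5][C@@H:3]1C(=O)C(F)(F)F`. The nitrone `[CH2:5]=[N+:8]([O-:6])C1CC1` carries a cyclopropyl group on N8 and two hydrogens on C5. The alkene `C[C:9](C)=[CH:3]C(=O)C(F)(F)F` carries two methyl groups on C9 and a trifluoroacetyl group on C3. C5-C3 and O6-C9 form, and a ring of five atoms closes. The second alkene, `C[C:9](C)=[CH:3]C(F)(F)F`, differs in one group: a trifluoromethyl group stands on C3. The varied group therefore sits directly on an atom that gains a bond.

What should that change do? The forecaster reasoned that the carbonyl of the trifluoroacetyl group would be conjugated with the double bond and that its three fluorines would make it still more withdrawing. It expected C9 to be strongly electrophilic. The forecaster argued that negative charge building up at C3 would spread onto the carbonyl oxygen. The forecaster expected purely inductive withdrawal from the trifluoromethyl group, with no delocalization of charge at C3. The forecaster concluded that the trifluoroacetyl member would have the lower barrier and that the gap would be clear.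

Energies are given in electronic energy at ωB97M-V/def2-TZVP//B3LYP-D3(BJ)/def2-SVP in the gas phase and a barrier is counted from the separated molecules, unless something else is named. First the direction. The blind forecast that the trifluoroacetyl member would have the lower barrier holds: the barrier in electronic energy above the separated molecules at ωB97M-V/def2-TZVP//B3LYP-D3(BJ)/def2-SVP in the gas phase for the trifluoroacetyl member, 6.0 kcal/mol, is lower than that for the trifluoromethyl member, 10.0 kcal/mol. The blind forecast of 5.0 kcal/mol for the gap by which the trifluoroacetyl member would lie below the other, both barriers taken in electronic energy above the separated molecules at ωB97M-V/def2-TZVP//B3LYP-D3(BJ)/def2-SVP in the gas phase, came out 1.0 kcal/mol too large, which counts as a hit. With the group on C3 as the one change, the calculation finds that the barrier in electronic energy above the separated molecules at ωB97M-V/def2-TZVP//B3LYP-D3(BJ)/def2-SVP in the gas phase of the trifluoroacetyl member lies 4.0 kcal/mol below that of the trifluoromethyl member.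

What has to be known next is how each transition state is built. Begin with C5-C3, the bond to the atom that carries the varied group. In the optimised structures, C5-C3 at the transition state of the trifluoroacetyl member, 2.19 Å, is longer than that bond at the transition state of the trifluoromethyl member, 2.13 Å. O6-C9 closes on C9, the carbon with the two methyl groups. For this bond, O6-C9 at the transition state of the trifluoromethyl member, 2.10 Å, is longer than that bond at the transition state of the trifluoroacetyl member, 1.87 Å.

Lengths alone leave a question open: how far have the bonds come? By bond order is meant the Wiberg bond order in the IAO basis, at B3LYP-D3(BJ)/def2-SVP. In the calculation, the two forming bonds have made 45% of their change in bond order on average at the transition state of the trifluoroacetyl member, while the two forming bonds have made 40% of their change in bond order on average at the transition state of the trifluoromethyl member. And within one member, how do the two bonds stand to each other? O6-C9 is further along than C5-C3 at the transition state of the trifluoroacetyl member. How evenly do they change? The synchronicity at the transition state of the trifluoromethyl member, 0.94, is larger than that at the transition state of the trifluoroacetyl member, 0.81. Where on the path do these saddle points lie? The transition state is central in both members.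

Where does each step end? The reaction energy in electronic energy between the separate, relaxed molecules of the two sides at ωB97M-V/def2-TZVP//B3LYP-D3(BJ)/def2-SVP in the gas phase for the trifluoroacetyl member, -33.6 kcal/mol, is higher than that for the trifluoromethyl member, -36.8 kcal/mol. What of the barriers at the level of the geometries? The barrier in electronic energy above the separated molecules at B3LYP-D3(BJ)/def2-SVP in the gas phase for the trifluoroacetyl member, 2.1 kcal/mol, is lower than that for the trifluoromethyl member, 3.9 kcal/mol.

And the O6-C9 distance at the transition state: does it go with the barrier in this pair?

In this pair the lower barrier in electronic energy above the separated molecules at ωB97M-V/def2-TZVP//B3LYP-D3(BJ)/def2-SVP in the gas phase goes with the shorter O6-C9 distance at the transition state.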